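Start with what sits on the reacting atoms, as drawn. You have two molecules in front of you: `[N-:7]=[N+:5]=[O:4]` and `CC(=O)[C:6](C)=[CH2:3]`. In the three-atom molecule, O4 stands at one end of the chain and N7 at the other, with N5 between them. N5 carries the positive formal charge and N7 the negative one. In the other molecule, the double bond runs between C3 and C6. What sits on C3? Two hydrogens. What sits on C6? A methyl group and an acetyl group.

What has to happen? The two ends of the chain must bond to the two ends of the double bond, and a ring of five atoms closes. You can pair those ends in two ways. On the path called substituted carbon at nitrogen, N7 goes to C6 and O4 goes to C3: `[N-:7]=[N+:5]=[O:4].CC(=O)[C:6](C)=[CH2:3]>>CC(=O)[C@@:6]1(C)[N:7]=[N:5][O:4][CH2:3]1`. The product is `CC(=O)[C@:6]1(C)[CH2:3][O:4][N:5]=[N:7]1`. On the path called substituted carbon at oxygen, O4 goes to C6 and N7 goes to C3: `[N-:7]=[N+:5]=[O:4].CC(=O)[C:6](C)=[CH2:3]>>CC(=O)[C@@:6]1(C)[O:4][N:5]=[N:7][CH2:3]1`. The product is `CC(=O)[C@:6]1(C)[CH2:3][N:7]=[N:5][O:4]1`. On both paths C3-C6 and O4-N5 each drop to a single bond.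

Which pairing should have the lower barrier? The forecaster reasoned that N7 would be the nucleophilic end of the chain and O4 the electrophilic end, which is probably mistaken: in nitrous oxide the oxygen is usually the nucleophilic end and the terminal nitrogen the electrophilic one. The forecaster reasoned that the ketone would polarize the double bond and make C3 the electrophilic carbon. The forecaster thought that C6 would be better at accepting the supposed electrophilic end, O4. The forecaster judged that N7 would have to squeeze past both groups on C6. The forecaster expected that the substituted carbon at oxygen path would have the lower barrier.

Here the level is ωB97M-V/def2-TZVP//B3LYP-D3(BJ)/def2-SVP in the gas phase, energies are told in electronic energy and a barrier is measured from the separated molecules, save where something else is named. On the two barriers, the blind forecast that the substituted carbon at oxygen path would have the lower barrier does not hold: the barrier in electronic energy above the separated molecules at ωB97M-V/def2-TZVP//B3LYP-D3(BJ)/def2-SVP in the gas phase on the substituted carbon at nitrogen path, 29.2 kcal/mol, and that on the substituted carbon at oxygen path, 28.8 kcal/mol, are about the same.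

How do the two saddle points look? By bond order is meant the Wiberg bond order in the IAO basis, at B3LYP-D3(BJ)/def2-SVP. In both transition states the reacting atoms form a ring of five atoms, and the arrangement is s-cis: the carbonyl group on C6 has its oxygen on the same side of its bond to C6 as the double bond.

Now, how far has each pairing got? Take the path with N7 on C6. The computed structure has lengths of 1.99 Å for O4-C3 and 2.08 Å for N7-C6 at the transition state of the substituted carbon at nitrogen path. O4-C3 stands at 42% of its change in bond order, and N7-C6 stands at 40% of its change in bond order.

Turn to the other pairing, with N7 on C3. The optimised structure shows lengths of 2.17 Å for O4-C6 and 1.92 Å for N7-C3 at the transition state of the substituted carbon at oxygen path. O4-C6 stands at 29% of its change in bond order, while N7-C3 stands at 49% of its change in bond order.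

Back to the barriers, with both saddle points in view: the barrier in electronic energy above the separated molecules at ωB97M-V/def2-TZVP//B3LYP-D3(BJ)/def2-SVP in the gas phase of the substituted carbon at oxygen path and that of the substituted carbon at nitrogen path lie 0.4 kcal/mol apart, which counts as about the same. What does that leave you with at the fork? The substituted carbon at oxygen path and the substituted carbon at nitrogen path lie too close to name a winner.

What sets the two transition states apart? Ask where each one stands along its own path. The transition state of the substituted carbon at nitrogen path is central, and the transition state of the substituted carbon at oxygen path is early. Then ask about the two new bonds within one structure. N7-C3 is further along than O4-C6 at the transition state of the substituted carbon at oxygen path.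

What about the far end of each path, the two rings? The reaction energy in electronic energy between the separate, relaxed molecules of the two sides at ωB97M-V/def2-TZVP//B3LYP-D3(BJ)/def2-SVP in the gas phase on the substituted carbon at nitrogen path, -9.4 kcal/mol, is higher than that on the substituted carbon at oxygen path, -11.3 kcal/mol.

One last look goes to the barriers at the level of the geometries. The barrier in electronic energy above the separated molecules at B3LYP-D3(BJ)/def2-SVP in the gas phase on the substituted carbon at oxygen path, 22.7 kcal/mol, is lower than that on the substituted carbon at nitrogen path, 24.1 kcal/mol.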